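Question: which molecules stand on the two sides of the step `C[Si](C)(C)O[C:5]1=[CH:3][CH2:7][N:8]=[N:4][C@H:2]1C>>C[Si](C)(C)O/[C:5](=[CH:2]\C)[CH:3]=[CH2:7].[N:4]#[N:8]`, and which bonds change between them?

The methyl group sits on C2, a ring carbon bonded to N4, and the trimethylsilyloxy group sits on C5, the ring carbon next to C2. C7, bonded to N8, is a methylene carbon.

As drawn, from left to right, this step is a retro-Diels-Alder loss of dinitrogen from a 3,6-dihydropyridazine to a diene.

The reactant `C[C@@H]1N=NCC=C1O[Si](C)(C)C` is a six-membered ring with one carbon-carbon double bond and one nitrogen-nitrogen double bond. On the product side stand two molecules: the diene `C=C/C(=C/C)O[Si](C)(C)C`, an open chain, and dinitrogen `N#N`.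

Two bonds break, C2-N4 and C7-N8. With both gone, N4 and N8 stand apart from the carbon chain as a molecule of their own, and N8-N4 is drawn as a triple bond in place of a double bond. No pair of atoms unbonded in the reactant is bonded in the products. In the carbon chain, C2-C5 rises to a double bond, C3-C7 rises to a double bond, and C5-C3 drops to a single bond.

C2 is a stereocentre in the reactant; on the product side it is a doubly bonded carbon, and the stereocentre is gone. The C2-C5 double bond is drawn with the methyl group on C2 cis to the oxygen on C5. C7 becomes the terminal carbon of the diene.

In this class one molecule becomes two; the level is B3LYP-D3(BJ)/def2-SVP in the gas phase, for geometries and harmonic frequencies too; both reaction energies are differences between the separate, relaxed molecules of the two sides, product side less reactant side; each species counts as an ideal gas at 1 atm, 298.15 K. A correction of -14.3 kcal/mol leads from this step's reaction energy of -32.0 kcal/mol in electronic energy to -46.3 kcal/mol in free energy. By itself the entropy term is -12.1 kcal/mol: each of the two products has translation and rotation of its own, where the one reactant had a single share; the remaining -2.2 kcal/mol of the correction comes from zero-point energy and thermal enthalpy. Over 8,144 computed steps of every class in which one molecule becomes two (up to 24 non-hydrogen atoms), the median correction is -15.1 kcal/mol, four in five from -17.1 kcal/mol to -13.3 kcal/mol; for a similar step of a class not counted here: take 15.1 kcal/mol off its electronic reaction energy; margin 2.0 kcal/mol. That margin comes from the steps counted, most of which lose a small molecule, and does not hold for every class: many steps that split a molecule take off about 18 kcal/mol. Set apart as this class, 345 counted steps show a median correction of -14.8 kcal/mol, with -15.4 kcal/mol to -14.1 kcal/mol for four in five; this step's own correction lies inside that range. The reaction energy in free energy of a further step of this class is estimated by its electronic reaction energy less 14.8 kcal/mol, the margin being 0.7 kcal/mol (how far that range reaches from its median); both margins are on the correction between the two kinds of energy, neither on the level's own error. On this step, by the count of molecules alone, -32.0 kcal/mol less 15.1 kcal/mol gives -47.1 kcal/mol, 0.8 kcal/mol from the computed -46.3 kcal/mol: inside the count's margin of 2.0 kcal/mol. Worked with the class's median, -32.0 kcal/mol less 14.8 kcal/mol comes to -46.8 kcal/mol, 0.5 kcal/mol from the computed -46.3 kcal/mol, inside the class's margin of 0.7 kcal/mol; here the class's rule comes nearer.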